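Take a look at the drawing with me: `O=C(C(F)(F)F)[C:5](C(=O)C(F)(F)F)=[S+:7][O-:8].CS[CH:1]=[CH2:3]>>CS[C@H:1]1[O:8][S:7][C:5](C(=O)C(F)(F)F)(C(=O)C(F)(F)F)[CH2:3]1`. What sits on the reacting atoms? C5 carries two carbonyl groups, each capped by a trifluoromethyl group, and it is double-bonded to S7. S7 bears a formal plus charge and holds O8, which bears a formal minus charge. On the other molecule, C1 carries the methylthio group, and C3 is a methylene end.

The step drawn here, read from left to right, is a 1,3-dipolar cycloaddition of a sulfine (a thiocarbonyl oxide) to an alkene.

Partner A is `O=C([C:5](=[S+:7][O-:8])C(=O)C(F)(F)F)C(F)(F)F`, which bears C5, S7 and O8, and partner B is `[CH2:3]=[CH:1]SC`, which bears C1 and C3. What do you need to make and unmake? Two bonds have to form, C5-C3 and O8-C1, so a ring of five closes through C5, S7, O8, C1 and C3. C5-S7 drops to a single bond, and C3-C1 drops to a single bond. That leaves you with open questions. Which new bond forms first? Which partner gives electrons to the other? How high is the climb, and where does it end?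

Go to the transition state, whose shape is endo. The bond orders are of Wiberg's kind, in the IAO basis and the charges are IAO charges, at B3LYP-D3(BJ)/def2-SVP. The optimised structure has 2.00 Å for C5-C3 and 2.57 Å for O8-C1 at the transition state. And the finished ring? It has a C5-C3 distance of 1.55 Å at the product end of the path and an O8-C1 distance of 1.42 Å.

How far has each new bond come? C5-C3 stands at 53% of its change in bond order at the transition state, and O8-C1 stands at 19% of its change in bond order. What about the sequence? Along the path C5-C3 changes before O8-C1. Where does the saddle point lie between the two ends? In the calculation, the transition state is early, and the path runs in one stage.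

Now, which way do the electrons run? Start with the orbitals: the gap from the HOMO of partner B to the LUMO of partner A at B3LYP-D3(BJ)/def2-SVP, 1.1 eV, is smaller than the gap from the HOMO of partner A to the LUMO of partner B at B3LYP-D3(BJ)/def2-SVP, 8.6 eV. The charges at the saddle point give you the direction, as partner B has given up 0.36 e of charge at the transition state.

Before you look at any energy, fix the convention: unless something else is named, an energy here is a free energy (low modes after Grimme, 1 atm) at ωB97M-V/def2-TZVP on geometries from B3LYP-D3(BJ)/def2-SVP in the gas phase and a barrier is counted from the separated molecules. What does it cost to bend each partner into shape? Here, the electronic distortion energy of partner B at B3LYP-D3(BJ)/def2-SVP in the gas phase, 12.0 kcal/mol, is smaller than that of partner A, 21.3 kcal/mol. And what do the bent partners get back from each other? The calculation gives an electronic interaction energy of -37.7 kcal/mol between the two distorted partners at the transition state at B3LYP-D3(BJ)/def2-SVP in the gas phase.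

So how high is the climb? You face a 25.8 kcal/mol barrier at ωB97M-V/def2-TZVP//B3LYP-D3(BJ)/def2-SVP in the gas phase, in free energy (low modes after Grimme, 1 atm), above the separated molecules.

Where does the step end? It closes with a -22.7 kcal/mol reaction energy at ωB97M-V/def2-TZVP//B3LYP-D3(BJ)/def2-SVP in the gas phase, in free energy (low modes after Grimme, 1 atm), between the separate, relaxed molecules of the two sides.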